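In the step `CC(C)[C@@]12CC(=O)[C@]3(C[C@]45C=C[C@@]3(C)[C@H]4[C@@H]3CC(=O)[C:8](=[CH2:5])[C@H]3CC[C@]5(C)O)[C@@H]1C2.C1CC[CH:4]CC1>>CC(C)[C@@]12CC(=O)[C@]3(C[C@]45C=C[C@@]3(C)[C@H]4[C@@H]3CC(=O)[C:8]([CH2:5][CH:4]4CCCCC4)[C@H]3CC[C@]5(C)O)[C@@H]1C2`, how close do C4 and C5 stand at the saddle point, and how high does the barrier lie?

In kind, the step is an addition of a carbon radical at the methylene carbon of an alkene that bears a carbonyl group.

The answer begins with the drawn structures. One five-membered ring of the substrate carries a carbonyl group and, on the neighbouring ring carbon, a methylene group. That methylene carbon is C5, and the ring carbon bearing it is C8. C5 is double-bonded to C8 and has no other carbon neighbour. The cyclohexyl radical has its unpaired electron on C4, which bears one hydrogen. One bond forms, C5-C4, and C5-C8 drops to a single bond. In the product the unpaired electron stands on C8, next to the carbonyl carbon.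

How far apart are the two carbons of the new bond at the saddle point, and what has happened to the double bond there? The calculation shows C5-C4 at 2.40 Å in the transition state, with C5-C8 of length 1.35 Å in the transition structure. Beside these stand C5-C8 measuring 1.32 Å at the start of the path and C5-C8 measuring 1.48 Å at the path's product end. The carbon-carbon bond to the cyclohexyl ring comes out with C5-C4 measuring 1.55 Å at the product end.

How high is the climb? For the energies, values are gas-phase free energy (1 atm, 298 K, low modes after Grimme), measured from the two partners' complex. Behind both geometries and energies stands OrbMol v2, which is a neural network potential. The calculation shows a barrier of 5.7 kcal/mol. Where does the step finish? For the whole step it finds a reaction energy of -26.6 kcal/mol, from the first minimum to the last. The start is one located arrangement of the partners, in one conformer, which need not be the lowest. The potential stands in for ωB97M-V with def2-TZVPD.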